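In `Clc1cccc([C:7]#[N+:2][O-:4])c1.CC(=O)[C:3]#[CH:6]>>CC(=O)[c:3]1[o:4][n:2][c:7](-c2cccc(Cl)c2)[cH:6]1` the bonds to be made are C7-C6 and O4-C3. As drawn, from left to right, this step is a 1,3-dipolar cycloaddition of a nitrile oxide to an alkyne. The nitrile oxide is `[O-:4][N+:2]#[C:7]c1cccc(Cl)c1`: C7 is triple-bonded to N2, N2 is bonded to O4, and the drawing puts a formal plus charge on N2 and a formal minus charge on O4. C7 also carries a benzene ring, and that ring has a chlorine meta to C7. The alkyne is `[CH:6]#[C:3]C(C)=O`, with a triple bond between C6 and C3. C6 is the terminal carbon and bears one hydrogen, while C3 bears an acetyl group, whose carbonyl carbon is bonded directly to the alkyne. The nitrile oxide brings three atoms to the new ring, C7, N2 and O4, and the alkyne brings two, C6 and C3. The product is `CC(=O)[c:3]1[cH:6][c:7](-c2cccc(Cl)c2)[n:2][o:4]1`, an isoxazole, a ring of five atoms drawn with no formal charges. C7-N2 and C6-C3, both triple in the reactants, are drawn as double bonds of that ring. The new C7-C6 bond ties the carbon bearing the chlorophenyl ring to the carbon bearing the hydrogen, and the new O4-C3 bond puts the ring oxygen next to the carbon bearing the acetyl group. Each barrier stands above the separated molecules; the structures are the gas-phase ones throughout, and a solvent model is laid on them in single-point calculations; the barriers told here are electronic energies, all at B3LYP-D3(BJ)/def2-SVP. This step has a barrier of 7.2 kcal/mol in the gas phase and one of 8.0 kcal/mol in a conductor-like polarizable continuum model of toluene: a change of +0.8 kcal/mol. Across the 285 steps counted in this class, the same change of medium shifts the barrier by +1.1 kcal/mol in the median, and by +0.6 kcal/mol to +1.6 kcal/mol in eight of ten; this step is one of the counted; it lies within that span. Where a further step of this class comes in, add 1.1 kcal/mol to its barrier in the gas phase to estimate the one in the conductor-like model of toluene, the margin being 0.5 kcal/mol, the span's greatest distance from the median; that margin is on the change of medium alone. Taking this step as the case, 7.2 kcal/mol plus 1.1 kcal/mol is 8.3 kcal/mol, and the calculation in the conductor-like model of toluene has 8.0 kcal/mol, and that leaves 0.3 kcal/mol, inside the margin; had nothing been added, 0.8 kcal/mol would lie between the two.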